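`CS[C:8](=[S:7])[O:3][C:1]1(C(C)C)CC[CH2:4]1`

How high is the barrier of this step, and what exactly does that number mean?

Good question, and we begin with the drawing. C1 carries an isopropyl group and O3. O3 leads on to C8, which holds S7 by a double bond and also bears a sulfur with a methyl group. Next to C1 stands C4, which carries H4. The reactant contains a four-membered carbon ring. C1 and C4 are neighbours in that ring. Here is the whole step: `CS[C:8](=[S:7])[O:3][C:1]1(C(C)C)CC[CH2:4]1>>CS[C:8]([SH:7])=[O:3].CC(C)[C:1]1=[CH:4]CC1`. As drawn, from left to right, this step is a Chugaev elimination.

Now read the change from the two sides. H4-S7 forms, H4-C4 breaks and C1-O3 breaks. C4-C1 rises to a double bond, O3-C8 rises to a double bond, and C8-S7 drops to a single bond. At the transition state the reacting atoms form a ring of six atoms.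

Before any energy, consider what one would expect from the structures alone. The forecaster reasoned that a tertiary C1 should bear partial positive charge easily as O3 departs. It judged that this would bring the barrier below that of an ordinary secondary substrate. The new double bond inside the ring should cost energy, and the forecaster thought part of that cost would be felt at the transition state. For the reaction energy, the forecaster assumed an electronic energy on the uphill side. The double bond in the ring should push it further up, while the change from thione to carbonyl in the sulfur fragment should give some back.

So, to your question. What follows is electronic energy at ωB97M-V/def2-TZVP on geometries from B3LYP-D3(BJ)/def2-SVP in the gas phase, with each barrier counted from the reactant at its lowest located minimum, wherever nothing else is named. On that footing the calculation arrives at a barrier that comes to 37.0 kcal/mol in electronic energy above the reactant at its lowest located minimum at ωB97M-V/def2-TZVP//B3LYP-D3(BJ)/def2-SVP in the gas phase. As to the height of this saddle point, the blind forecast of 33.0 kcal/mol for the barrier in electronic energy above the reactant at its lowest located minimum at ωB97M-V/def2-TZVP//B3LYP-D3(BJ)/def2-SVP in the gas phase came out 4.0 kcal/mol too low.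

That is one way of quoting the barrier. Now keep the structures still and change only the method. Keeping the structures of the saddle point and of the minima on both sides as B3LYP-D3(BJ)/def2-SVP gave them, the barrier in electronic energy above the reactant at its lowest located minimum in the gas phase is 30.6 kcal/mol at B3LYP-D3(BJ)/def2-SVP, 28.7 kcal/mol at B3LYP-D3(BJ)/def2-TZVP, 40.3 kcal/mol at M06-2X/6-31G(d), 33.3 kcal/mol at PBE0-D3(BJ)/def2-SVP and 37.0 kcal/mol at ωB97M-V/def2-TZVP. Each of these numbers belongs to the same saddle point. Each can also be read against the level that supplied the geometry. Set against B3LYP-D3(BJ)/def2-SVP, B3LYP-D3(BJ)/def2-TZVP//B3LYP-D3(BJ)/def2-SVP lowers the barrier, counted from the reactant at its lowest located minimum, by 1.9 kcal/mol; both barriers are in electronic energy in the gas phase. Next in that comparison, set against B3LYP-D3(BJ)/def2-SVP, PBE0-D3(BJ)/def2-SVP//B3LYP-D3(BJ)/def2-SVP raises the barrier, counted from the reactant at its lowest located minimum, by 2.7 kcal/mol; both barriers are in electronic energy in the gas phase. Finally, set against B3LYP-D3(BJ)/def2-SVP, M06-2X/6-31G(d)//B3LYP-D3(BJ)/def2-SVP raises the barrier, counted from the reactant at its lowest located minimum, by 9.7 kcal/mol; both barriers are in electronic energy in the gas phase.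

Where does the step lead? The path shows an 8.2 kcal/mol reaction energy in electronic energy between the minima at the two ends of the path at B3LYP-D3(BJ)/def2-SVP in the gas phase. It also shows an 8.6 kcal/mol reaction energy in electronic energy between the minima at the two ends of the path at ωB97M-V/def2-TZVP//B3LYP-D3(BJ)/def2-SVP in the gas phase. The products show a 16.6 kcal/mol reaction energy in electronic energy between the separate, relaxed molecules of the two sides at ωB97M-V/def2-TZVP//B3LYP-D3(BJ)/def2-SVP in the gas phase. The blind forecast of 7.0 kcal/mol for the reaction energy in electronic energy between the separate, relaxed molecules of the two sides at ωB97M-V/def2-TZVP//B3LYP-D3(BJ)/def2-SVP in the gas phase came out 9.6 kcal/mol too low.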